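`O=[S:10]1(=O)[CH2:6][CH:5]=[CH:7][CH:1]=[C:9](Cc2ccccc2)[CH2:4]1`

Start with C6-S10 and C4-S10: these two bonds have to break, and no bond on the drawing is marked to form between atoms that were apart. You can read that from the reaction as drawn: `O=[S:10]1(=O)[CH2:6][CH:5]=[CH:7][CH:1]=[C:9](Cc2ccccc2)[CH2:4]1>>O=[S:10]=O.c1ccc(C[C:9](/[CH:1]=[CH:7]\[CH:5]=[CH2:6])=[CH2:4])cc1`. As drawn, from left to right, this step is a cheletropic loss of sulfur dioxide from a 2,7-dihydrothiepine 1,1-dioxide to a hexa-1,3,5-triene whose middle double bond is cis along the chain.

What does the reactant look like, then? You have a seven-membered ring of six carbons and one sulfur. S10 carries two doubly bonded oxygens, and its two ring bonds run to C6 and C4, both of them methylene carbons. From C6 the ring continues to C5. C5 and C7 are joined by a double bond, C7 is singly bonded to C1, and C1 and C9 share another double bond. C9 bears the benzyl group and is singly bonded to C4. C5, C7 and C1 each carry one hydrogen.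

Which other bonds change in the drawing? C6-C5 rises to a double bond, and so do C7-C1 and C9-C4. C5-C7 drops to a single bond, and C1-C9 drops to a single bond as well.

And what is new in the products? An open chain of six carbons with three double bonds stands where the ring stood, with C4 and C6 as its methylene ends. S10 is now bonded to its two oxygens alone, as a separate molecule of sulfur dioxide.

The two barriers are taken from the reactant at its lowest located minimum; one level serves throughout, B3LYP-D3(BJ)/def2-SVP in the gas phase, for geometries and harmonic frequencies too; in this class one molecule passes through the saddle point. Vibrations keep half a quantum each even at absolute zero: the zero-point energy; its change on the way to the saddle point goes into the barrier. In electronic energy the barrier is 18.9 kcal/mol, with zero-point energy 16.5 kcal/mol: this step's correction comes to -2.4 kcal/mol. Over 109 counted steps of the class: a median correction of -2.7 kcal/mol, -3.0 kcal/mol to -2.5 kcal/mol for four in five; this step's correction lies over that range. To estimate a further step of this class, take 2.7 kcal/mol off its electronic barrier and expect to be within 0.3 kcal/mol, as for at least four in five counted steps. Tried on this step: 18.9 kcal/mol with 2.7 kcal/mol taken off comes to 16.2 kcal/mol; the calculation gives 16.5 kcal/mol: 0.3 kcal/mol off, inside the margin; the margin is the greater distance from the median to an end of the range, so a step past the end nearer the median may still fall inside it. This step's electronic barrier is better taken from ωB97M-V/def2-TZVP, which on the same geometries gives 37.0 kcal/mol.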